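Put yourself in the forecaster's seat. It could see the structures of the two partners and which bonds change, and it could see no number of any kind. Here is the reaction as drawn, with labels on the reacting atoms: `[nH:6]1[c:1](=[O:2])cccc1.CC(C)(C)O[C@:4](Oc1ccccc1)([N@H+:9](CC(=S)C1CCCC1)C1CCCCC1)[O-:3]>>c1c(cccc1)O[C@:4]([OH:3])([N:9](C1CCCCC1)CC(=S)C1CCCC1)OC(C)(C)C.[OH:2][c:1]1cccc[n:6]1`. The drawing shows a proton relay via 2-pyridone that turns a zwitterionic tetrahedral adduct into the neutral one.

What can you read off the drawing? In the substrate, C4 carries O3 with its formal negative charge, a tert-butoxy oxygen, a phenoxy oxygen and N9. N9 bears the formal positive charge, H9, a cyclohexyl ring and a methylene group. That methylene group is joined to a thiocarbonyl carbon, which bears a cyclopentyl ring. In the pyridone, a six-membered ring, N6 carries H6 and the neighbouring C1 carries O2. Which bonds change? O3-H6 and H9-O2 form, while N9-H9 and N6-H6 break. Each partner gives up one proton and takes one. In the products, O3 carries the former H6, O2 carries the former H9, and N6 and N9 have lost their protons.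

How would you reason from there? The forecaster reasoned that separated charges on nearby atoms would be very costly in the gas phase. It reasoned that the alkoxide on C4 would be a strong base. It thought the oxygens on C4 would make H9 acidic. So the forecaster expected a strongly exergonic step. It expected the barrier to be mostly the cost of compressing the weak contacts between the partners. It argued that zero-point and thermal terms should shrink the barrier further, because both moving protons would lose stretching zero-point energy at the saddle.

And the geometry around H9? The forecaster reasoned that the alkoxide would be the stronger driver. It expected the pull of O3 on H6 to build negative charge on the pyridone, which would make O2 basic enough to pull on H9. It expected H9 to sit closer to N9 at the saddle, with N9-H9 stretched beyond its normal length. The forecaster expected H9-O2 to stay long there. It reasoned that a strong contact between H9 and O2 would keep that distance inside the normal range for such a contact.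

Now to the calculation. The neural network potential OrbMol v2 provided energies and geometries. Gas-phase free energy (298 K and 1 atm, low modes after Grimme) is meant, measured from the reactant-side minimum; at the reactant end the molecules lie together as one complex.

How high is this step? The computation gives a barrier of 5.2 kcal/mol. The blind guess of 3.0 kcal/mol for the barrier lay 2.2 kcal/mol too low. The start is one located arrangement of the partners, in one conformer, which need not be the lowest.

Now look at H6. The optimised structures have N6-H6 at 1.04 Å at the path's reactant end and an N6-H6 distance of 1.55 Å at the transition state. On the oxygen side of H6, you find an O3-H6 separation of 1.04 Å at the saddle and an O3-H6 distance of 0.99 Å at the path's product end.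

The Wiberg bond orders were computed with GFN2-xTB. Around H6 you have a bond order of 0.67 for O3-H6 at the transition state and a bond order of 0.18 for N6-H6. Around H9 you have a bond order of 0.51 for N9-H9 and a bond order of 0.36 for H9-O2. The heavy atoms carry a bond order of 1.07 for C4-O3, a bond order of 0.85 for N9-C4 and a bond order of 1.30 for O2-C1.

What remains? The two distances on H9. On the nitrogen side, the computation returns N9-H9 measuring 1.04 Å in the path's first minimum and an N9-H9 distance of 1.22 Å in the transition structure. The forecast of 1.17 Å for N9-H9 came out 0.05 Å too short. On the oxygen side, you have H9-O2 measuring 0.99 Å at the product end of the path and an H9-O2 distance of 1.30 Å at the saddle. The forecast of 1.40 Å for H9-O2 came out 0.10 Å too long. The potential stands in for ωB97M-V in def2-TZVPD. To agree with DFT on similar steps, the energy of the saddle point was lowered by three tenths of a kcal/mol.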